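`[C@H]1(c2ccccc2)O[C@@H](/[CH:1]=[C:3](\C(c2ccccc2)=O)[C:6](=[O:4])[NH:7][c:2]2cccc[cH:8]2)[C@H]2[C@@H](CO[C@H](O2)c2ccccc2)O1`

I see a pair of dioxane rings fused along a shared carbon-carbon bond, and each dioxane holds an acetal carbon bearing a phenyl ring. A carbon of the first dioxane, next to the fusion, reaches out to the alkene carbon C1, and C1 is double-bonded to C3. C3 carries a benzoyl group and the amide carbon C6. C6 holds O4 and N7. N7 holds H7 and a phenyl ring through C2, with C8 as an ortho carbon. Here is the drawing: `[C@H]1(c2ccccc2)O[C@@H](/[CH:1]=[C:3](\C(c2ccccc2)=O)[C:6](=[O:4])[NH:7][c:2]2cccc[cH:8]2)[C@H]2[C@@H](CO[C@H](O2)c2ccccc2)O1`. The moving part is C6-N7. The motion is a turn around the carbon-nitrogen bond of an N-aryl amide. I keep both groups on N7 in view. The side of O4 is held by C2 at the start and by H7 at the end. The origin of both energies and geometries is the neural network potential OrbMol v2.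

The forecaster read C6-N7 as a secondary amide link with partial double-bond character, and saw the usual trans arrangement of an anilide at the start, with the aryl ring on the side of O4 and H7 pointing toward C3. The end was judged to be higher, since it lost the contact between the ortho hydrogen at C8 and O4, pushed the aryl ring against the crowded C3, and perhaps gave up a hydrogen bond from H7 to the benzoyl oxygen. The forecaster therefore took the cost of this change in an ordinary anilide and added a little for the crowding and the hydrogen bond. For the barrier, the overlap of the nitrogen lone pair with the carbonyl had to break, and the aryl ring already drew on that pair, which weakened the amide resonance, while crowding at C3 destabilised the planar form a little. Against this, the electron-poor acyl group and the hydrogen bond at the start were taken to push the barrier up, and the gas phase offered nothing to stabilise the polar planar amide. At the transition state the lone pair was taken to be decoupled, so C6-N7 was expected to stretch.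

Now I turn to the calculation. The scale is gas-phase electronic energy, from the starting form, where nothing else is named. I read off a barrier of 14.2 kcal/mol in electronic energy. The path was traced from one starting conformer. For the barrier in electronic energy the forecast was 15.5 kcal/mol, 1.3 kcal/mol too high. The thermal terms leave a barrier of 13.9 kcal/mol in free energy at 298 K, low modes after Grimme. The same path gives 17.1 kcal/mol in electronic energy for the reverse step. The step ends 2.9 kcal/mol below its start in electronic energy. For end minus start in electronic energy the guess was 4.5 kcal/mol, 7.4 kcal/mol too high. In free energy at 298 K the end lies at -1.6 kcal/mol against the start. The potential approximates ωB97M-V with def2-TZVPD. Next I look at the axis. C6-N7 is 1.36 Å at the start, 1.44 Å in the transition structure and 1.36 Å at the end. The forecast of 1.43 Å for the axis at the saddle point ended up 0.01 Å too short. Then I check the atoms around it. At the saddle point the sum of the three bond angles at N7 comes to about 340°; it is 360° at the start and 359° at the end. C6-O4 measures 1.20 Å at the saddle, against 1.21 Å at the start and 1.22 Å at the end. Now I follow the angles. At the start the dihedral angle O4-C6-N7-H7 is about -175°, at the saddle point 76°, at the end about 5°. The torsion O4-C6-N7-C2 reads -55° in the transition structure, against about 0° at the start and about -165° at the end. At the transition state C2 and H7 straddle the carbonyl plane and lean toward O4. The neighbouring bonds join in. A turn about N7-C2 comes with the motion. At the saddle point the departure from flat about N7-C2 comes to about 35°; it is about 10° at the start and about 45° at the end. C6-C3 turns as well on the way. At the transition state the tilt about C6-C3, counted from flat, comes to about 0°; it is about 50° at the start and about 55° at the end. Only one of the two paths over the top was computed.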